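`[H]/[N:11]=[N:9]/[C-:7]=[NH2+].O=[C:10]=[NH:3]>>N[c:7]1[nH:3][c:10](=O)[nH:11][n:9]1` is the first reaction, and `N/[CH:1]=[O+:14]/[O-:4].N[CH:8]=O>>N[C:8](=O)[CH:1](N)[O:14][OH:4]` is the second reaction. Which has the higher barrier in electronic energy, the closure of a five-membered ring from isocyanic acid and a charged nitrogen chain, or the addition of formamide's formyl carbon-hydrogen bond across an amino carbonyl oxide, and how much lies between the two in free energy?

The first reaction brings a chain of four heavy atoms, `[H]/[N:11]=[N:9]/[C-:7]=[NH2+]`, to isocyanic acid, `O=[C:10]=[NH:3]`. In the chain, N11 carries one hydrogen and is drawn with a double bond to N9. N9 is joined by a single bond to C7. C7 has two neighbours, carries a formal negative charge and is drawn with a double bond to an unlabelled nitrogen, which holds two hydrogens and the formal positive charge. The two charges cancel, and the molecule is neutral overall. Isocyanic acid is a row of three heavy atoms: N3, with its one hydrogen, is doubly bonded to C10, and C10 is doubly bonded to an oxygen. The ends of the three-atom unit N11, N9, C7 meet the two atoms N3 and C10 of the acid. N3-C7 forms and N11-C10 forms. No bond is broken in either molecule. The reacting atoms N3, C10, N11, N9 and C7 form a ring of five atoms at the saddle point. The product `N[c:7]1[nH:3][c:10](=O)[nH:11][n:9]1` keeps these atoms as a five-membered ring of three nitrogens and two carbons. C7 carries an amino group outside the ring, which is the formerly charged nitrogen with its two hydrogens. C10 keeps its oxygen as a carbonyl group. N3 and N11 each still hold their hydrogen, and N9 holds none. Neither formal charge is drawn in the product. New at the end are the ring and the two carbon-nitrogen bonds that close it; every hydrogen stays on the atom that held it at the start.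

The second reaction brings an amino-substituted carbonyl oxide, `N/[CH:1]=[O+:14]/[O-:4]`, to formamide, `N[CH:8]=O`. In the carbonyl oxide, C1 carries an amino group and one hydrogen and is drawn with a double bond to O14. O14 has the formal positive charge and a single bond to the terminal O4, which has the formal negative charge. Here too the molecule is neutral overall. In formamide, C8 carries an amino group, a carbonyl oxygen and the hydrogen H8. C8-H8 breaks. O4-H8 forms and C1-C8 forms: the hydrogen ends on the terminal oxygen and the two carbons are joined. C1-O14 drops to a single bond. The product `N[C:8](=O)[CH:1](N)[O:14][OH:4]` is an open chain. C1 now has four single bonds: to its hydrogen, to its amino group, to the amide carbon C8 and to O14. O14, O4 and H8 make up a hydroperoxide group. C8 keeps its amino group and its carbonyl oxygen, and the amide group is now attached to carbon in place of hydrogen. New at the end are a carbon-carbon bond and an oxygen-hydrogen bond; gone are a carbon-hydrogen bond and the pair of formal charges.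

The drawings share several features. Each reaction pairs a three-atom unit, in a molecule drawn with separated formal charges, with a neutral molecule whose carbon is bonded to both oxygen and nitrogen. In each, two new bonds are made at the two ends of the three-atom unit, the carbonyl oxygen of the partner stays where it was, and the charges are absent from the product. Each charged partner has a nitrogen with two hydrogens on its carbon end. The drawings also part in several places. The ring closure uses two neighbouring atoms of isocyanic acid and ends in a ring; the carbonyl oxide takes up the two atoms of one bond of formamide, splits it, and ends in an open chain. The three-atom unit is nitrogen, nitrogen, carbon in one case and carbon, oxygen, oxygen in the other. Read off the bonds that change, in the second reaction a hydrogen is among the atoms whose bonds form or break, in the first reaction none is; both start from two molecules and end as one.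

The level is ωB97M-V/def2-TZVP on geometries from B3LYP-D3(BJ)/def2-SVP in the gas phase throughout; each barrier is counted from the separated molecules. A frequency calculation at B3LYP-D3(BJ)/def2-SVP gives the zero-point and thermal terms; the temperature is 298.15 K. For the first reaction, in kcal/mol: 11.6 in electronic energy, 14.0 with zero-point energy, 12.7 as an enthalpy, 25.2 as a free energy (harmonic, 1 atm), 23.5 as a free energy (low modes after Grimme, 1 M). From electronic energy to free energy, the second reaction's barrier in kcal/mol reads 13.3 (electronic energy), 13.0 (zero-point energy added), 11.9 (enthalpy), 25.0 (free energy, harmonic, 1 atm), 23.3 (free energy, low modes after Grimme, 1 M). Moving the standard state from 1 atm to 1 M lowers both free-energy barriers by 1.9 kcal/mol at 298.15 K (RT ln 24.46): in each reaction two molecules become one saddle point. The low modes' treatment after Grimme moves the first reaction's barrier by +0.2 and the second's by +0.2 kcal/mol in the last step, apart from the standard state.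

For the computed ring closure of the charged chain with isocyanic acid, among the 528 reactions from two molecules with no hydrogen among the atoms whose bonds form or break the zero-point step has a median of +1.4 and its first and last tenth at +0.3 and +2.2 kcal/mol: the first reaction's, +2.4 kcal/mol, lies above the last. In the transfer of H8 from formamide to the carbonyl oxide, -0.3 kcal/mol is the second reaction's zero-point step; the 2,279 reactions from two molecules with a hydrogen among the atoms whose bonds form or break have a median of -0.6, with the first tenth at -2.8 and the last at +1.4 kcal/mol: it lies between the two tenths. With ring closure and hydrogen transfer placed side by side, zero-point energy shifts the second reaction's barrier by -0.3 and the first reaction's by +2.4 kcal/mol; 2.7 kcal/mol lies between the two steps, and the lower one is the second reaction's. Counting the bonds to hydrogen off the drawings gives four for the chain with isocyanic acid and six for the carbonyl oxide with formamide; above 2,500 cm-1 the first reaction has four modes in the two separate molecules and four at the saddle point, the second six and five; in both the first count equals the number of bonds to hydrogen atoms; in the second reaction one bond to hydrogen breaks, C8-H8, and one such mode is missing at the saddle point; in the first reaction none breaks and none is missing. Formamide's C8-H8 breaks on the way to the hydroperoxide, and in the calculation the modes above 2,500 cm-1 move the first reaction's barrier by 0.0 and the second's by -4.5 kcal/mol: the second reaction's part is the lower by 4.5 kcal/mol; all other modes together move the first's by +2.4 and the second's by +4.2 kcal/mol. On the side of the carbonyl oxide and formamide, in the second reaction all other modes together give back about what the modes above 2,500 cm-1 take. Within the pair of ring closure and hydrogen transfer, the zero-point step is the lower where a hydrogen is among the atoms whose bonds form or break, as in 72 of 100 pairs of this kind. Returning to ring closure against hydroperoxide formation, the calculation finds that the second reaction's barrier is the higher by 1.7 kcal/mol in electronic energy; in free energy (low modes after Grimme, 1 M) no more than 1.0 kcal/mol lies between the two.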